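`CC(C)[C:3](C)=[C:1]=O.CCC[CH:9]=[O:2]>>CCC[C@@H:9]1[C@@:3](C)(C(C)C)[C:1](=O)[O:2]1`

`CC(C)[C:3](C)=[C:1]=O.FC(F)[CH:9]=[O:2]>>CC(C)[C@:3]1(C)[C:1](=O)[O:2][C@H:9]1C(F)F`

The pair shown is made of two reactions of a single class: from left to right as drawn, a [2+2] cycloaddition of a ketene with a carbonyl compound to a beta-lactone each time.

The propyl member and the difluoromethyl member start from one and the same ketene: its C3 carries a methyl group and an isopropyl group and is doubly bonded to C1, and C1 is doubly bonded to an oxygen atom. Beside this ketene, the left-hand side of each member holds an aldehyde, with C9 as its carbonyl carbon and O2 as its carbonyl oxygen. The right-hand side of each member is one molecule, a beta-lactone with a four-membered ring of C3, C1, O2 and C9. In both members, C3-C9 is a new bond and C1-O2 is a new bond. C3-C1 drops to a single bond, and C9-O2 drops to a single bond. The one group that is changed is the group on C9: a propyl group in the propyl member, a difluoromethyl group in the difluoromethyl member. On the left-hand side this group stands on the carbonyl carbon C9, and on the right-hand side on the ring atom C9, so on both sides it sits on an atom whose bonds change. The two fluorine atoms stand on the carbon bonded to C9, next to that atom.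

The four numbers rest on the structures optimised at B3LYP-D3(BJ)/def2-SVP, on which the harmonic frequencies are computed at the same level; a reaction energy is, for both members, the difference between the separate, relaxed molecules of the two sides, left-hand side subtracted from right-hand side; two reaction energies within 1.0 kcal/mol of each other are too close to call; otherwise the more negative one is named as the lower; neither the level nor the medium changes: each number is a reaction energy at B3LYP-D3(BJ)/def2-SVP in the gas phase; free energy is meant at 298.15 K, with each molecule as an ideal gas at 1 atm; a product that is one molecule has less free motion than the two reactants had, and only the free energy counts that loss of entropy.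

In electronic energy the propyl member shows a reaction energy of -34.4 kcal/mol, the difluoromethyl member one of -41.0 kcal/mol; the two differ by 6.6 kcal/mol, with the difluoromethyl member the lower.

In free energy, -15.4 kcal/mol is computed as the reaction energy of the propyl member, -21.6 kcal/mol as that of the difluoromethyl member; the difference comes to 6.2 kcal/mol, and the lower value belongs to the difluoromethyl member.

The difluoromethyl member's reaction energy less the propyl member's equals the energy of an exchange on paper, in which the difluoromethyl member's reaction runs forwards and the propyl member's backwards.

From electronic energy to free energy, +19.0 kcal/mol is the shift of the propyl member's reaction energy and +19.4 kcal/mol that of the difluoromethyl member's; the difference between the two changes by 0.4 kcal/mol, from -6.6 kcal/mol to -6.2 kcal/mol.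

In this class, where 461 pairs of 357 reactions are counted, this change of the kind of energy shifts a reaction energy by 18.1 kcal/mol and the difference within a pair by 0.3 kcal/mol, median sizes; in eight pairs out of ten the difference changes by at most 0.7 kcal/mol; 393 pairs can be ranked in electronic energy, and in free energy the ranking is unchanged in 378, reversed in none and lost, as too close, in 15; this pair was itself counted.

Looking ahead to the next pair of this class, the difference in electronic energy is kept as the estimate in free energy, with 0.7 kcal/mol either way covering eight cases out of ten; the lower member stays the lower in 378 of 393 pairs that can be ranked; the 0.3 kcal/mol of a difference compares with 18.1 kcal/mol for a reaction energy on its own: at least double; whether the harmonic treatment is right in itself, these counts do not say.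

In this pair the difference changes by 0.4 kcal/mol, within the rule's 0.7 kcal/mol; the difluoromethyl member stays the lower member, in electronic energy and in free energy.

How often such an estimate holds was counted on some computed cases of the class; for further cases it may hold less often.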